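A: Start from the drawing, `[H]/[O+]=[N:4]/[N:2]([C:9](=C)C)[CH2-:3]`. N2 carries three groups: the anionic methylene C3, the isopropenyl carbon C9, and N4, which is double-bonded to a protonated, positively charged oxygen.

B: And in the product, `C=[C:9](C)[N:4](O)[N:2]=[CH2:3]`?

A: There C9 sits on N4, next to the hydroxyl group. The isopropenyl group has moved from one nitrogen to its neighbour: N4-C9 forms and C9-N2 breaks. C3-N2 rises to a double bond, the bond from N4 to oxygen drops to a single bond, and the formal charges are gone.

B: Three atoms, N2, N4 and C9, share the shift. At which level were the structures found?

A: The saddle point and the minima on both sides were optimised at B3LYP-D3(BJ)/def2-SVP; each other level is a single point on those structures. One convention for what comes next: unless something else is named, an energy here is an electronic energy at B3LYP-D3(BJ)/def2-SVP in the gas phase, and a barrier is counted from the minimum at the reactant end of the path.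

B: How high is the climb at the geometry's own level?

A: The calculation finds a 44.7 kcal/mol barrier in electronic energy above the minimum at the reactant end of the path at B3LYP-D3(BJ)/def2-SVP in the gas phase.

B: And where does the path end?

A: The two minima are separated by a reaction energy in electronic energy between the minima at the two ends of the path at B3LYP-D3(BJ)/def2-SVP in the gas phase that comes to -14.0 kcal/mol.

B: Now keep the structures and change the level. What comes out of the next one?

A: The single points yield a 44.3 kcal/mol barrier in electronic energy above the minimum at the reactant end of the path at M06-2X/def2-TZVP//B3LYP-D3(BJ)/def2-SVP in the gas phase. Against the starting level, in electronic energy in the gas phase, the change from B3LYP-D3(BJ)/def2-SVP to M06-2X/def2-TZVP//B3LYP-D3(BJ)/def2-SVP moves the barrier, counted from the minimum at the reactant end of the path, by 0.4 kcal/mol, which counts as about the same.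

B: Its reaction energy?

A: Here we get a reaction energy in electronic energy between the minima at the two ends of the path at M06-2X/def2-TZVP//B3LYP-D3(BJ)/def2-SVP in the gas phase that comes to -15.4 kcal/mol.

B: Then the third level. What is the barrier there?

A: The result is a 44.3 kcal/mol barrier in electronic energy above the minimum at the reactant end of the path at ωB97M-V/def2-TZVP//B3LYP-D3(BJ)/def2-SVP in the gas phase.

B: And between the minima?

A: This time the computed value is a reaction energy in electronic energy between the minima at the two ends of the path at ωB97M-V/def2-TZVP//B3LYP-D3(BJ)/def2-SVP in the gas phase that comes to -16.5 kcal/mol.

B: What is the shift of the barrier against the geometry's own level?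

A: By the same reckoning, in electronic energy in the gas phase, the change from B3LYP-D3(BJ)/def2-SVP to ωB97M-V/def2-TZVP//B3LYP-D3(BJ)/def2-SVP moves the barrier, counted from the minimum at the reactant end of the path, by 0.5 kcal/mol, which counts as about the same.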